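`CC[C:4](C)=[N+:5]=[N-:9].C[C:7](C)=[S:1]`

What does putting a methoxycarbonyl group in place of an ethyl group on C4 of a diazo compound do to its cycloaddition with a thioketone?

The thioketone `CC(C)=S` is the same in both reactions, C4 carries a methyl group in both, and the diazo unit C4, N5, N9 reacts in both. The ethyl member is drawn as `CC[C:4](C)=[N+:5]=[N-:9].C[C:7](C)=[S:1]>>CC[C@@:4]1(C)[N:5]=[N:9][C:7](C)(C)[S:1]1`. Two bonds form, C4-S1 and N9-C7, and a five-membered ring closes that holds C4, N5, N9, C7 and S1. C4-N5 drops to a single bond, and S1-C7 drops to a single bond in the same step. The one change sits directly on C4, an atom that takes up a new bond: the ethyl group there becomes the ester group of `COC(=O)C(C)=[N+]=[N-]`.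

Two questions stand open. How high is the barrier in each member? What differs at the transition state?

For the energies, unless something else is named, an energy here is an electronic energy at ωB97M-V/def2-TZVP on geometries from B3LYP-D3(BJ)/def2-SVP in the gas phase, and a barrier is counted from the separated molecules. In the calculation, going from the ethyl member to the methoxycarbonyl member raises the barrier in electronic energy above the separated molecules at ωB97M-V/def2-TZVP//B3LYP-D3(BJ)/def2-SVP in the gas phase by 7.3 kcal/mol, from -0.1 kcal/mol to 7.2 kcal/mol.

Now the transition states. In each member the reacting atoms form a ring of five atoms, and in the methoxycarbonyl member the ester group on C4 is s-trans. The bond orders are of Wiberg's kind, in the IAO basis and the charges are IAO charges, at B3LYP-D3(BJ)/def2-SVP. The group was changed on C4. The bond to ask about now is C4-S1, set against N9-C7. Which of the two has come further in each member? N9-C7 and C4-S1 are about equally far along at the transition state of the ethyl member, and N9-C7 and C4-S1 are about equally far along at the transition state of the methoxycarbonyl member. How far have the two come on average? The mean share of their change in bond order that the two forming bonds have made at the transition state of the ethyl member, 27%, is smaller than that at the transition state of the methoxycarbonyl member, 34%, and the transition state is early in both members. The two members are about the same in the charge on C7 and the synchronicity, all at the transition state.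

Where does each step end? The calculation finds that the reaction energy in electronic energy between the separate, relaxed molecules of the two sides at ωB97M-V/def2-TZVP//B3LYP-D3(BJ)/def2-SVP in the gas phase for the methoxycarbonyl member, -30.3 kcal/mol, is higher than that for the ethyl member, -41.2 kcal/mol. Beside the barriers named so far stands a second pair, and here the barrier in electronic energy above the separated molecules at B3LYP-D3(BJ)/def2-SVP in the gas phase for the methoxycarbonyl member, 3.0 kcal/mol, is higher than that for the ethyl member, -3.4 kcal/mol.

That leaves the charges on the atoms that take up the new bonds. At C4, the carbon that carries the changed group, the charge on C4 at the transition state of the methoxycarbonyl member, 0.01 e, is more negative than that at the transition state of the ethyl member, 0.05 e. At the nitrogen end of the diazo unit, the charge on N9 at the transition state of the ethyl member, -0.12 e, is more negative than that at the transition state of the methoxycarbonyl member, -0.07 e. On the sulfur of the thioketone, the charge on S1 at the transition state of the methoxycarbonyl member, -0.13 e, is more positive than that at the transition state of the ethyl member, -0.17 e.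

Does the barrier go with the charge on S1 in this pair?

In this pair the lower barrier in electronic energy above the separated molecules at ωB97M-V/def2-TZVP//B3LYP-D3(BJ)/def2-SVP in the gas phase goes with the more negative charge on S1 at the transition state.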